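I start with the structures. In `Cl[C:1]#[N+:6][N-:4]c1ccccc1`, C1 carries the chlorine, N6 stands between C1 and N4, and N4 carries the phenyl ring. N6 has a formal positive charge and N4 a formal negative one. In `C[C:2]#[C:3]C(F)(F)F`, C2 and C3 are joined by a triple bond. C2 carries the methyl group and C3 carries the trifluoromethyl group. The product is `C[c:2]1[c:1](Cl)[n:6][n:4](-c2ccccc2)[c:3]1C(F)(F)F`. It holds a five-membered ring. Two bonds must form: C1-C2 and N4-C3. Every substituent stays on its atom.

As drawn, from left to right, this step is a 1,3-dipolar cycloaddition of a nitrile imine to an alkyne.

Now I name what is open. How high is the saddle point above the complex of the two partners? Does that height change when the method changes and the structures stay fixed? And what happens when a solvent surrounds the molecules? I take these in that order.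

Unless something else is named, an energy here is an electronic energy at ωB97M-V/def2-TZVP on geometries from B3LYP-D3(BJ)/def2-SVP in the gas phase, and a barrier is counted from the complex of the two partners.

For the height itself, the calculation finds a barrier in electronic energy above the complex of the two partners at ωB97M-V/def2-TZVP//B3LYP-D3(BJ)/def2-SVP in the gas phase that comes to 8.5 kcal/mol.

One saddle point can carry several numbers, though. I hold the structures fixed and change only the method. Keeping the structures of the saddle point and of the minima on both sides as B3LYP-D3(BJ)/def2-SVP gave them, the barrier in electronic energy above the complex of the two partners in the gas phase is 6.3 kcal/mol at B3LYP-D3(BJ)/def2-SVP, 7.4 kcal/mol at B3LYP-D3(BJ)/def2-TZVP, 7.7 kcal/mol at M06-2X/6-31G(d) and 8.5 kcal/mol at ωB97M-V/def2-TZVP.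

Now I take the method that made the geometries as my reference. I compare two of the others with it, one at a time. I begin with the one that shares its functional. Going from B3LYP-D3(BJ)/def2-SVP to B3LYP-D3(BJ)/def2-TZVP//B3LYP-D3(BJ)/def2-SVP, in electronic energy in the gas phase, raises the barrier, counted from the complex of the two partners, by 1.1 kcal/mol. Next comes the one with another functional and another basis set. Going from B3LYP-D3(BJ)/def2-SVP to M06-2X/6-31G(d)//B3LYP-D3(BJ)/def2-SVP, in electronic energy in the gas phase, raises the barrier, counted from the complex of the two partners, by 1.3 kcal/mol. I write both down and move on.

The last question is the surroundings. I return to the reference method and replace empty space with a continuum. The first solvent comes with two models. Going from the gas phase to a conductor-like polarizable continuum model of acetonitrile at B3LYP-D3(BJ)/def2-SVP, in electronic energy, moves the barrier, counted from the complex of the two partners, by 0.7 kcal/mol, which counts as about the same. I put the same question to its second model. Going from the gas phase to the SMD (solvation model based on density) continuum model of acetonitrile at B3LYP-D3(BJ)/def2-SVP, in electronic energy, moves the barrier, counted from the complex of the two partners, by 0.9 kcal/mol, which counts as about the same. Now I turn to the other solvent, again with two models. Going from the gas phase to a conductor-like polarizable continuum model of toluene at B3LYP-D3(BJ)/def2-SVP, in electronic energy, moves the barrier, counted from the complex of the two partners, by 0.4 kcal/mol, which counts as about the same. One model remains. Going from the gas phase to the SMD (solvation model based on density) continuum model of toluene at B3LYP-D3(BJ)/def2-SVP, in electronic energy, moves the barrier, counted from the complex of the two partners, by 0.6 kcal/mol, which counts as about the same.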